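The 4-bromophenyl member is drawn as `Brc1ccc([CH2:6][OH:1])cc1.CC(C)[CH:3]=[O:8]>>Brc1ccc([CH:6]=[O:1])cc1.CC(C)[CH2:3][OH:8]`, and the 2-fluorophenyl member as `Fc1ccccc1[CH2:6][OH:1].CC(C)[CH:3]=[O:8]>>Fc1ccccc1[CH:6]=[O:1].CC(C)[CH2:3][OH:8]`.

The pair shown is made of two reactions of a single class: from left to right as drawn, an uncatalysed transfer of two hydrogens from an alcohol to a carbonyl group each time.

Common to both reactions is `CC(C)[CH:3]=[O:8]` on the left-hand side, an aldehyde with its carbonyl group at C3 and O8, which appears as the primary alcohol `CC(C)CO` on the right-hand side. Its partner on the left-hand side is a primary alcohol whose carbon C6 carries O1 and H6, with H1 on O1: `[OH:1][CH2:6]c1ccc(Br)cc1` in the 4-bromophenyl member, `[OH:1][CH2:6]c1ccccc1F` in the 2-fluorophenyl member. The right-hand side holds the matching aldehyde, `[O:1]=[CH:6]c1ccc(Br)cc1` in the 4-bromophenyl member and `[O:1]=[CH:6]c1ccccc1F` in the 2-fluorophenyl member, with its carbonyl group at C6 and O1.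

The right-hand side of each reaction has two bonds that the left-hand side lacks, H6-C3 and H1-O8. Two bonds of the left-hand side are gone, H6-C6 and O1-H1. C6-O1 rises to a double bond, and C3-O8 drops to a single bond.

The one group that is changed is the aryl group on C6, an atom whose bonds change, and it stands there on both sides. In the 4-bromophenyl member, bromine sits three ring bonds from the ring carbon that carries C6. In the 2-fluorophenyl member, fluorine sits on the neighbouring ring carbon.

Two reaction energies within 1.0 kcal/mol of each other are too close to call; otherwise the more negative one is named as the lower; the reaction energies compared are electronic ones, from the single level B3LYP-D3(BJ)/def2-SVP; either member's reaction energy is a difference between the separate, relaxed molecules of the two sides: right-hand side less left-hand side; the structures of reactants and products were optimised once, in the gas phase, and both media use them.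

The 4-bromophenyl member's reaction energy in the gas phase amounts to -3.5 kcal/mol, the 2-fluorophenyl member's to -2.4 kcal/mol, so that the 4-bromophenyl member lies 1.1 kcal/mol lower.

The 4-bromophenyl member has a reaction energy of -3.2 kcal/mol in a conductor-like polarizable continuum model of toluene, the 2-fluorophenyl member one of -2.1 kcal/mol: a difference of 1.1 kcal/mol, and the 4-bromophenyl member lies lower.

On paper, the 2-fluorophenyl member's reaction forwards and the 4-bromophenyl member's backwards add up to an exchange, whose energy is the 2-fluorophenyl member's reaction energy less the 4-bromophenyl member's.

The shifts from the gas phase to the conductor-like model of toluene are +0.3 kcal/mol (the 4-bromophenyl member) and +0.3 kcal/mol (the 2-fluorophenyl member): the difference stays at +1.1 kcal/mol, the same to the tenth.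

From 215 reactions of this class 242 pairs were formed and counted: the median sizes are 0.5 kcal/mol for the shift of a reaction energy and 0.3 kcal/mol for the change of a difference; in eight pairs out of ten the change stays at 0.6 kcal/mol or less; for the 153 pairs that can be ranked in the gas phase, the ranking in the conductor-like model of toluene is the same in 146, reversed in none and too close to call in 7; this pair is part of that count.

For a pair of the class that was not counted, take the difference in the conductor-like model of toluene to be its value in the gas phase: within 0.6 kcal/mol of that value eight times out of ten; the lower member stays the lower in 146 of 153 pairs that can be ranked; the 0.3 kcal/mol of a difference compares with 0.5 kcal/mol for a reaction energy on its own: larger, though not double; what is measured is the change of medium, not the error of the continuum model.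

The rule holds exactly here: the difference is the same to the tenth at both settings; and the 4-bromophenyl member keeps the lower reaction energy from the gas phase to the conductor-like model of toluene.

How often such an estimate holds was counted on some computed cases of the class; for further cases it may hold less often.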